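The ring of reacting atoms at the saddle point has six members, and the step it belongs to is drawn as `NC1(N)[CH2:9][CH:7]1[OH:5].[CH2:1]=[CH2:6]>>NC(N)([CH2:9][CH2:6][CH3:1])[CH:7]=[O:5]`. A carbon-carbon bond forms, a carbon-hydrogen bond forms, a carbon-carbon bond breaks, a hydrogen-oxygen bond breaks, a carbon-oxygen single bond becomes a double bond and a carbon-carbon double bond becomes a single bond: this step and the other members of its class, steps that start from two molecules, taken from a public data set and computed anew, share this pattern of bonds. The sorting looks at the changing bonds and at which of them share an atom, at nothing beyond in the molecules; the members hold up to 10 non-hydrogen atoms. The molecule `NC1(N)[CH2:9][CH:7]1[OH:5]` is a cyclopropane ring of three carbons: C7, C9 and a further carbon that bears two amino groups. C7 carries a hydroxyl group through O5 and one hydrogen, and C9 is a methylene group. The other molecule, ethene `[CH2:1]=[CH2:6]`, has C1 and C6 as its two methylene ends, joined by a double bond. At the saddle point the reacting atoms run O5, H5, C1, C6, C9, C7 and back to O5. The hydroxyl hydrogen H5 changes its partner: O5-H5 breaks and C1-H5 forms. The cyclopropane ring opens at C9-C7, which breaks, and C9-C6 forms in the same step as a new carbon-carbon bond. C7-O5 rises to a double bond and C6-C1 drops to a single bond. The product `[CH3:1][CH2:6][CH2:9]C(N)(N)[CH:7]=[O:5]` has a new chain of three carbons, C9, C6 and C1, on the carbon with the two amino groups. C1 now ends that chain as a methyl group bearing the former H5, and C7 is an aldehyde carbon with O5 as its carbonyl oxygen. B3LYP-D3(BJ)/def2-SVP, gas phase, for energies, geometries and harmonic frequencies alike; in this class two molecules meet at the saddle point, and both barriers count from the separated molecules. The zero-point energy is the vibrational energy left at absolute zero; the saddle point's share less the starting point's is added to the electronic barrier. In electronic energy the barrier is 36.8 kcal/mol, with zero-point energy 35.2 kcal/mol: this step's correction comes to -1.6 kcal/mol. The class is counted over 67 steps: their median correction is -2.2 kcal/mol, and four in five of them fall between -3.3 kcal/mol and -1.3 kcal/mol; the step told here lies inside that range. On a further step of the class take 2.2 kcal/mol off the electronic barrier and keep a margin of 1.1 kcal/mol: that held in at least four of five counted steps. Here: 34.6 kcal/mol with the median correction, 35.2 kcal/mol by the calculation: 0.6 kcal/mol apart, inside the margin. On the same geometries the more reliable ωB97M-V/def2-TZVP gives this step an electronic barrier of 44.5 kcal/mol.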